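Both molecules share one reacting skeleton, and one group differs. In `[CH2:2]=[CH:8][CH2:1][N:4](C)[C:9](=[CH2:3])[Si](C)(C)C` C9 bears a trimethylsilyl group; in `[CH2:2]=[CH:8][CH2:1][N:4](C)[C:9](=[CH2:3])c1ccccn1` C9 bears a 2-pyridyl ring. In each molecule N4 carries a methyl group and the allyl chain C1, C8, C2, and C9 is double-bonded to the methylene end C3.

C3-C2 forms and N4-C1 breaks. C9-N4 rises to a double bond and C3-C9 drops to a single bond. C1-C8 rises to a double bond and C8-C2 drops to a single bond. The reacting atoms make a ring of six atoms, a chair at the transition state. The varied group sits on C9, an atom that neither forms nor breaks a bond. C9 stands next to C3 and N4, each of them the end of a bond that forms or breaks.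

What should the group on C9 do to the barrier? The forecaster reasoned that the bonding would loosen on both sides of C9 in the chair. It expected C9 to take on partial radical or carbanion-like character on the way to the product. A group able to delocalize electron density through a pi system should lower the energy of that stage. The forecaster judged that the 2-pyridyl ring would do this well through its conjugation with C9. The forecaster assumed that the trimethylsilyl group would be a weak pi partner and would give the transition state slight help. The forecaster expected the 2-pyridyl member to have the lower barrier, and it guessed a size for the gap.

Energies are given in electronic energy at ωB97M-V/def2-TZVP//B3LYP-D3(BJ)/def2-SVP in the gas phase, unless something else is named, and a barrier is counted from the reactant at its lowest located minimum. On the direction, the blind forecast that the 2-pyridyl member would have the lower barrier holds: the barrier in electronic energy above the reactant at its lowest located minimum at ωB97M-V/def2-TZVP//B3LYP-D3(BJ)/def2-SVP in the gas phase for the trimethylsilyl member, 41.5 kcal/mol, is higher than that for the 2-pyridyl member, 38.5 kcal/mol. From one member to the other, the barrier in electronic energy above the reactant at its lowest located minimum at ωB97M-V/def2-TZVP//B3LYP-D3(BJ)/def2-SVP in the gas phase of the trimethylsilyl member lies 3.0 kcal/mol above that of the 2-pyridyl member. For that gap, the blind forecast of 3.0 kcal/mol for the gap by which the 2-pyridyl member would lie below the other, both barriers taken in electronic energy above the reactant at its lowest located minimum at ωB97M-V/def2-TZVP//B3LYP-D3(BJ)/def2-SVP in the gas phase, came out exactly right, which counts as a hit.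

What happens at the two transition states? The bonds to ask about are C3-C2 and N4-C1, which end at the two atoms flanking the group. Progress along these bonds and the charges on their atoms need a convention: charges are IAO charges and bond orders are Wiberg bond orders in the IAO basis, at B3LYP-D3(BJ)/def2-SVP. Between the two members, the two members are about the same in the share of its change in bond order that C3-C2 has made, the share of its change in bond order that N4-C1 has made, the charge on C3, the charge on N4, the charge on C1 and the charge on C2, all at the transition state.

How evenly do the bonds change, and where on the path does the saddle point sit? At the transition state of the 2-pyridyl member, N4-C1 and C3-C2 are about equally far along. Along the path, the transition state is central in both members.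

Where does the step end? At the product side, the reaction energy in electronic energy between the separate, relaxed molecules of the two sides at ωB97M-V/def2-TZVP//B3LYP-D3(BJ)/def2-SVP in the gas phase for the 2-pyridyl member, -6.6 kcal/mol, is lower than that for the trimethylsilyl member, -4.0 kcal/mol.

One last pair of barriers remains: the barrier in electronic energy above the reactant at its lowest located minimum at B3LYP-D3(BJ)/def2-SVP in the gas phase for the trimethylsilyl member, 37.1 kcal/mol, is higher than that for the 2-pyridyl member, 34.1 kcal/mol.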